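Student: if I only have the two drawings of this rearrangement, how high a barrier and what kind of saddle point am I to picture?

Let me answer by way of a forecaster who had nothing but the structures. The forecaster thought at once of a sigmatropic shift of a hexadiene through a chair. Here is what it was looking at. The reactant is `C[C@:6](F)([CH2:7][CH:8]=[CH2:2])[CH:1]=[CH2:9]` and the product is `C/[C:6](F)=[CH:1]\[CH2:9][CH2:2][CH:8]=[CH2:7]`. In the reactant, C6 carries a methyl group, a fluorine atom, the vinyl group that starts at C1 and the allyl group that starts at C7. The two chain ends are C2 and C9. C2-C9 forms and C7-C6 breaks. Along the allyl arm, C8-C7 rises to a double bond and C2-C8 drops to a single bond. Along the vinyl arm, C6-C1 rises to a double bond and C1-C9 drops to a single bond. The reacting atoms make a ring of six atoms at the saddle point, and its shape is a chair.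

Now the reasoning toward the barrier. The forecaster reasoned that the methyl group and the fluorine atom would both stabilise the partial allylic radical character developing at C6. It also expected that cutting C6 loose from C7 would bring some relief at that fully substituted centre. The forecaster judged that the product, with fluorine and methyl on an internal alkene, should lie clearly below the reactant with its two terminal alkenes. Both effects, it thought, should pull the barrier beneath that of the unsubstituted parent rearrangement.

On the geometry, the forecaster argued that substituents on the bond-breaking carbon would push the saddle point toward a more dissociative arrangement of two allyl units. The breaking bond should then be stretched somewhat further than the forming one. With two partial bonds not very different in length and a moderate driving force, the forecaster expected a central transition state.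

Turn now to the computed path, geometry before energy. The path runs in one stage, and the saddle point on it has a single imaginary frequency of 530i cm-1. At that point the optimised structure has C2-C9 measuring 2.10 Å at the transition state. On this distance, the forecast of 2.05 Å for C2-C9 came out 0.05 Å too short, which counts as a hit. The other partial bond of the ring appears as C7-C6 measuring 2.08 Å. The forecast of 2.15 Å for C7-C6 came out 0.07 Å too long, which counts as a hit.

Next you may ask how far the bonding has been reorganised there. A word on definitions: the bond orders are of Wiberg's kind, in the IAO basis and the charges are IAO charges, at B3LYP-D3(BJ)/def2-SVP. The two partial bonds show a bond order of 0.46 for C2-C9 at the transition state and a bond order of 0.45 for C7-C6. In the allyl arm one finds a bond order of 1.43 for C8-C7 and a bond order of 1.45 for C2-C8. The vinyl arm has a bond order of 1.36 for C6-C1 and a bond order of 1.46 for C1-C9. Expressed as progress, the two forming and breaking bonds have made 50% of their change in bond order on average. Regarding where the saddle point lies along the path, the blind forecast that the transition state would be central holds: the transition state is central.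

That leaves the energies, which is what you asked about at the start. The convention comes before them: the level is ωB97X-D/def2-TZVP//B3LYP-D3(BJ)/def2-SVP in the gas phase and the energies are given in free energy (low modes after Grimme, 1 atm), unless something else is named; a barrier is counted from the reactant at its lowest located minimum. For the balance between the two sides, the calculation gives a reaction energy in free energy (low modes after Grimme, 1 atm) between the separate, relaxed molecules of the two sides at ωB97X-D/def2-TZVP//B3LYP-D3(BJ)/def2-SVP in the gas phase that comes to -1.4 kcal/mol. At this level, the two sides lie closer in energy than the forecaster expected. The climb to the chair saddle point comes out as a barrier of 39.6 kcal/mol in free energy (low modes after Grimme, 1 atm) above the reactant at its lowest located minimum at ωB97X-D/def2-TZVP//B3LYP-D3(BJ)/def2-SVP in the gas phase. For this last item, the blind forecast of 28.0 kcal/mol for the barrier in free energy (low modes after Grimme, 1 atm) above the reactant at its lowest located minimum at ωB97X-D/def2-TZVP//B3LYP-D3(BJ)/def2-SVP in the gas phase came out 11.6 kcal/mol too low.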